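The ring of atoms in which the bonds change has six members, and it can be traced in the reaction as drawn: `CS[c:3]1o[cH:9][cH:5][cH:6]1.C1COC([CH:4]=[O:8])O1>>CS[C@:3]12O[C@H:9]([CH:5]=[CH:6]1)[C@@H:4](C1OCCO1)[O:8]2`. Going round it from C3, the path runs through C6, C5 and C9 of `CS[c:3]1[cH:6][cH:5][cH:9]o1`, then through C4 and O8, the carbonyl group of `[O:8]=[CH:4]C1OCCO1`, and back to C3. Two bonds form, C9-C4 and C3-O8. C4-O8 drops to a single bond, and C5-C6 gains double-bond character. C9-C5 and C6-C3 each drop to a single bond. The methylthio group stays on C3, and the five-membered ring with its two oxygens stays on C4. The saddle point is exo.

The step drawn here, read from left to right, is a hetero-Diels-Alder reaction of a diene with a heterodienophile.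

Two questions are open. How high is the saddle point above its starting materials, and how much does that figure depend on the kind of energy and on the zero from which it is counted?

Unless the sentence names something else, read every energy as electronic energy at ωB97M-V/def2-TZVP on geometries from B3LYP-D3(BJ)/def2-SVP in the gas phase and every barrier as measured from the separated molecules. On that convention the calculation gives the step a 16.5 kcal/mol barrier at ωB97M-V/def2-TZVP//B3LYP-D3(BJ)/def2-SVP in the gas phase, in electronic energy, above the separated molecules.

Now the kinds of energy, one at a time. Zero-point energy is the vibrational energy that a molecule keeps even at absolute zero. Once this term enters, the step has an 18.4 kcal/mol barrier at ωB97M-V/def2-TZVP//B3LYP-D3(BJ)/def2-SVP in the gas phase, in electronic energy with zero-point energy, above the separated molecules. Next on the ladder comes a 17.3 kcal/mol barrier at ωB97M-V/def2-TZVP//B3LYP-D3(BJ)/def2-SVP in the gas phase, in enthalpy, above the separated molecules. The following rung holds a 32.8 kcal/mol barrier at ωB97M-V/def2-TZVP//B3LYP-D3(BJ)/def2-SVP in the gas phase, in free energy (harmonic, 1 atm), above the separated molecules. A different treatment of the low modes brings a 33.0 kcal/mol barrier at ωB97M-V/def2-TZVP//B3LYP-D3(BJ)/def2-SVP in the gas phase, in free energy (low modes after Grimme, 1 atm), above the separated molecules. With the standard state changed, the two treatments stand at a 30.9 kcal/mol barrier at ωB97M-V/def2-TZVP//B3LYP-D3(BJ)/def2-SVP in the gas phase, in free energy (harmonic, 1 M), above the separated molecules and a 31.1 kcal/mol barrier at ωB97M-V/def2-TZVP//B3LYP-D3(BJ)/def2-SVP in the gas phase, in free energy (low modes after Grimme, 1 M), above the separated molecules.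

From where is the barrier counted? All of these figures start from the separated molecules. The two molecules also form a complex at the reactant end of the path, and this minimum is a starting point of its own. Counted from it, the step has a 21.4 kcal/mol barrier at ωB97M-V/def2-TZVP//B3LYP-D3(BJ)/def2-SVP in the gas phase, in electronic energy, above the complex of the two partners. The same starting point carries a 24.2 kcal/mol barrier at ωB97M-V/def2-TZVP//B3LYP-D3(BJ)/def2-SVP in the gas phase, in free energy (low modes after Grimme, 1 M), above the complex of the two partners. Counted from the complex of the two partners the barrier in electronic energy at B3LYP-D3(BJ)/def2-SVP in the gas phase is 8.2 kcal/mol higher than counted from the separated molecules. One caution: in a basis of this size each partner borrows the other's basis functions once the two are close, which lowers the complex and the transition state by a few kcal/mol against the separated molecules (basis-set superposition).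

Where does the step lead? The step has a 1.1 kcal/mol reaction energy at ωB97M-V/def2-TZVP//B3LYP-D3(BJ)/def2-SVP in the gas phase, in electronic energy, between the minima at the two ends of the path. It also has an 8.4 kcal/mol reaction energy at B3LYP-D3(BJ)/def2-SVP in the gas phase, in electronic energy, between the minima at the two ends of the path.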